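I start at the far end of this structure: `[Pd+:1]<-1([CH2:2][CH2:6]c2ncnc3n(cnc32)[C@@H]2[C@H]3C[C@H](Oc4ccccc4)[C@H](C3)C2)<-[n:4]2c(cccc2)-c2[n:3]1cccc2>>[PdH+:1]<-1<-2(<-[CH:6](=[CH2:2]2)c2c3ncn([C@@H]4[C@@H]5C[C@H](C4)[C@H](C5)Oc4ccccc4)c3ncn2)<-[n:3]2c(cccc2)-c2[n:4]1cccc2` A phenoxy ring hangs by its oxygen on a bridged carbon cage. The cage carries a purine through a ring nitrogen. The purine carries C6 on its pyrimidine side. C6 holds H6 and C2, and C2 sits on Pd1. My walk ends at the metal. What else sits there? At the start Pd1 bears bipyridine. At the start H6 and C6 are held by Pd1 in an agostic contact, which the drawing omits. The complex bears one positive charge overall, and no counterion was included. I name the step next. The step is the loss of a beta hydrogen from a cationic palladium alkyl to the metal. As drawn, Pd1-H6 forms, and C6-H6 breaks; C6 joins Pd1 as part of the bound alkene. At the start C2 stands across Pd1 from N4, at the end the former H6 from N3; rearranged forms were not examined. Behind both geometries and energies stands a neural network potential named OrbMol v2.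

The forecaster worked blind, given the structures, the kind of step and a remark on the starting form, and no number. It reasoned that H6 already leaned on the cationic metal, with C6-H6 stretched and Pd1-H6 partly formed, so much of the bond reorganisation was already paid for and the barrier should be small. It placed H6 opposite N3 and judged that a weak nitrogen donor there would tolerate the emerging hydride, at some cost in energy. It took the purine ring on C6 as electron-poor, which weakened the starting hold a little but made moving hydride to the metal dearer. It saw the alkene in the product as conjugated with that ring, a poorer donor but a somewhat better acceptor, and let these effects roughly cancel into a slightly uphill step. It set the bulky ether aside as too remote to matter beyond conformation. Because the step ran uphill, it called the saddle late, with Pd1-H6 almost a full hydride bond and C6-H6 largely broken.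

Now the calculation. I follow H6 first. C6-H6 goes from 1.22 Å before the step to 1.69 Å in the transition state. The forecast of 1.60 Å for C6-H6 at the transition state ended up 0.09 Å too short. Pd1-H6 is 1.54 Å at the saddle and 1.51 Å after the step. The forecast of 1.57 Å for Pd1-H6 at the saddle point turned out 0.03 Å too long. Then I check the carbons. Before the step Pd1-C6 is 2.27 Å, at the transition state 2.21 Å. C2-C6 passes from 1.48 Å before the step to 1.40 Å at the saddle point and to 1.37 Å after the step. Pd1-C2 reads 2.08 Å in the transition structure, against 1.98 Å before the step and 2.20 Å after the step. Then I look at the bipyridine. Pd1-N4 moves from 2.14 Å before the step to 2.10 Å in the transition state and to 2.07 Å after the step. Pd1-N3 measures 2.14 Å at the saddle point, against 2.08 Å before the step and 2.19 Å after the step. The angle C2-Pd1-N3 runs from 105° before the step to 101° in the transition structure and to 102° after the step.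

I turn to the energies. OrbMol v2 aims to copy ωB97M-V/def2-TZVPD; a small network trained at this level on like steps corrected its electronic energies. I take them in order. Barriers count from the starting minimum, in gas-phase electronic energy. The path climbs to a saddle point 3.4 kcal/mol above the start. A single initial conformer underlies the barrier. The guess for the barrier, 6.5 kcal/mol, lay 3.1 kcal/mol too high. Counted from the start, the final form is 1.2 kcal/mol higher. The guess for end minus start, 4.0 kcal/mol, was 2.8 kcal/mol too high. I note two limits. In one direction, forward or back, the barrier is near the error of the method. Zero-point energy is not part of the electronic energies, and a hydrogen moves in this step.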